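Question: which bonds change, and between which labelled atoms, in the step `C[C:7](=[O:8])[SiH2:2]c1ccc(Br)cc1>>C[C:7][O:8][SiH2:2]c1ccc(Br)cc1`?

Si2-O8 has to form, Si2-C7 has to break, and C7-O8 drops to a single bond. As drawn, from left to right, this step is a 1,2-shift of silicon from carbon to oxygen in an acylsilane.

The reactant is a neutral molecule in which a silicon atom is bonded directly to a carbonyl carbon. C7 has three neighbours: a methyl group, O8 through a double bond, and Si2 through a single bond. O8 is terminal, with C7 as its sole neighbour. Si2 has four neighbours: C7, two hydrogens and one carbon of a benzene ring. That ring has six carbons, and a bromine atom stands on the ring carbon para to silicon. The methyl group, the two hydrogens on silicon, the bond from silicon to the ring and the carbon-bromine bond appear unchanged on both sides of the arrow, and none of them stands among the bonds that change. One molecule stands on each side of the arrow, the drawing carries no formal charge on either side, and both sides hold the same atoms, which makes the product an isomer of the reactant.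

What is new in the product is the Si2-O8 bond, which places O8 as a link between C7 and Si2. Si2 still has four neighbours, now with O8 in the position that C7 held, and C7 bears just the methyl group and O8, as a carbene carbon with two neighbours.

Gas phase, electronic energies, barriers from the reactant at its lowest located minimum; the geometries come from B3LYP-D3(BJ)/def2-SVP. Between B3LYP-D3(BJ)/def2-SVP and ωB97M-V/def2-TZVP this step's barrier moves by -7.7 kcal/mol: from 34.8 kcal/mol to 27.1 kcal/mol. For that change the class's median is -6.8 kcal/mol over 41 steps computed alike; eight of ten lie between -7.7 kcal/mol and -6.7 kcal/mol; this step lies at the lower edge of that span. Add the class's median to a barrier at B3LYP-D3(BJ)/def2-SVP: in eight of ten or more of these steps the sum lay within 0.9 kcal/mol of the barrier at ωB97M-V/def2-TZVP; on a next step of the class allow for as much. This step's own sum, 28.0 kcal/mol, misses its barrier at ωB97M-V/def2-TZVP by 0.9 kcal/mol: within the allowance; without the median added the miss is 7.7 kcal/mol; this step is one of the 41 steps counted.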